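What stands at the reactant end of the path, before any bond has started to change? The reaction as drawn is `c1cc([C@@H:1]2[N:6]=[CH:3][CH2:7]2)co1>>c1cc(/[CH:1]=[N:6]\[CH:3]=[CH2:7])co1`. On the left is a four-membered ring of three carbons and one nitrogen, joined by a single bond to a five-membered furan ring.

The step drawn here, read from left to right, is a four-electron ring opening of a 1-azetine.

How are the atoms of the four-membered ring linked? Going round it, C1 is joined to N6 by a single bond, N6 to C3 by a double bond, C3 to C7 by a single bond, and C7 back to C1 by a single bond. The one double bond of this ring is N6-C3.

What does each of these atoms carry? C1 bears one hydrogen and the furan ring, and it is the stereocentre of the molecule as drawn. The furan is attached through a ring carbon that is one atom removed from the furan oxygen. N6 bears no hydrogen and has the two ring neighbours C1 and C3. C3 bears one hydrogen. C7 is a methylene group with two hydrogens. The furan ring is therefore the one group on the four-membered ring other than hydrogen, and it sits on C1.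

Which bonds change on the way to the right-hand side? C7-C1 breaks, and that is the one bond lost. No bond forms between atoms that were apart on the left. The other changes are changes of order. N6-C1 rises to a double bond. C3-N6 drops to a single bond. C7-C3 rises to a double bond.

What stands at the product end? The four atoms now make an open chain, running C1, N6, C3, C7, with a double bond at each end of it and a single bond in its middle. C1 keeps its hydrogen and the furan ring, and it is no longer a stereocentre. C3 keeps its hydrogen. C7 keeps both of its hydrogens and is now a methylene end. The furan ring is drawn the same on both sides, and the product is an isomer of the reactant.

Counted from the minimum at the reactant end of the path, the energies are electronic, at B3LYP-D3(BJ)/def2-SVP in the gas phase; how far a bond has come is measured by the share made of its change in Wiberg bond order from end to end of the path. 33.9 kcal/mol is the barrier, -10.0 kcal/mol the reaction energy. The saddle point in numbers: C7-C1 2.16 Å (bond order 0.53).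

There the breaking bond has come 47% of its way; in its class, 284 steps computed alike, the median is 46% and eight of ten lie between 44% and 50%: this step lies inside that span. Of these steps the half with a reaction energy of -6.2 kcal/mol or under has its saddle points at a median of 45%, the other half at 47%: in this class the bonds have come less far at the saddle points of the more downhill steps; this step is of the more downhill half. Three classes, computed alike and ordered by their median reaction energies, each with that median and, behind it, the median of how far the bonds have come at its saddle points: a retro-Diels-Alder loss of dinitrogen from the bicyclic adduct of an azine and an alkene, 196 steps: -35.2 kcal/mol, 39%; a four-electron ring opening of a 2H-oxete, 209 steps: -27.6 kcal/mol, 48%; this step's class, 284 steps: -6.2 kcal/mol, 46%. Within 4 points of the median of this step's class: there lie eight of ten or more of its steps, and so much a next step of the class has to allow for; less far the more downhill that next step is.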